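Which groups sit on the reacting atoms of `[CH:3]#[N+:4][CH2-:5].CS/[CH:6]=[CH:7]/C>>CS[C@H:6]1[CH2:5][N:4]=[CH:3][C@@H:7]1C`? One partner, `[CH:3]#[N+:4][CH2-:5]`, is a nitrile ylide, a chain of three atoms. C3 bears one hydrogen and is triply bonded to N4, and N4 is singly bonded to C5, a methylene end. N4 carries the formal positive charge and C5 the formal negative charge. The two ends of this chain bear hydrogen alone. The other partner, `C/[CH:7]=[CH:6]/SC`, is an alkene with a methylsulfanyl group on C6 and a methyl group on C7, drawn with these two groups on opposite sides of the double bond.

Which bonds must form? The product as drawn is `CS[C@H:6]1[CH2:5][N:4]=[CH:3][C@@H:7]1C`. In it C3 is joined to C7, the carbon with the methyl group, and C5 is joined to C6, the carbon with the sulfur. So C3-C7 forms and C5-C6 forms, while C7-C6 drops to a single bond.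

What does the new skeleton look like? The product holds a five-membered ring with one nitrogen atom. Going round it, one meets C6, C5, N4, C3 and C7, and then C6 again. C3 and N4 are now joined by a double bond, and neither N4 nor C5 bears a formal charge. The methylene carbon C5 stands next to the sulfur-bearing C6, and C3, which keeps its one hydrogen, stands next to the methyl-bearing C7.

How high is the pass between the two partners and this ring?

Energies are electronic, at B3LYP-D3(BJ)/def2-SVP; the barrier is counted from the complex of the two partners; each number in a solvent rests on single points at the gas-phase geometries and is set against the gas phase; 0.5 kcal/mol or less counts as about the same. The calculation gives this step a barrier of 10.4 kcal/mol in the gas phase.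

Acetonitrile raises the barrier by 0.7 kcal/mol in the conductor-like model and raises it by 0.9 kcal/mol in SMD. Toluene raises the barrier by 0.4 kcal/mol in the conductor-like model and raises it by 0.2 kcal/mol in SMD: both count as about the same as in the gas phase. In the conductor-like model the barrier comes out about the same in acetonitrile and in toluene: 0.3 kcal/mol apart.

Charges are IAO charges. The labelled atoms are C3, N4 and C5 of the nitrile ylide and C6 and C7 of the alkene: C3-C7 forms, C5-C6 forms and C7-C6 drops to a single bond. Signs aside, the labelled atoms bear 0.13 e less charge at the transition state than at the reactant end of the path. Of every 100 steps computed alike whose labelled atoms bear over 0.10 e less charge, signs aside, at the transition state, acetonitrile in the conductor-like model lowers the barrier in 31, leaves it about the same in 36 and raises it in 33: this step is one of the 33 with the higher barrier; in SMD acetonitrile raises this step's barrier.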